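`FC(F)(F)[N+:2](=[O:1])[O-:8].C[C:5]#[C:7]C`

Study notes, nitro plus alkyne. N2 carries the trifluoromethyl group and the two oxygens O1 and O8. Each alkyne carbon, C5 and C7, carries one methyl group.

The reaction as drawn: `FC(F)(F)[N+:2](=[O:1])[O-:8].C[C:5]#[C:7]C>>C[C:5]1=[C:7](C)[O:8][N:2](C(F)(F)F)[O:1]1`.

The step drawn here, read from left to right, is a 1,3-dipolar cycloaddition of a nitro compound to an alkyne.

O1-C5 and O8-C7 are the new bonds. O1-N2 drops to a single bond, and the triple bond between C5 and C7 ends as the double bond of the product ring. That ring has five atoms: C5, C7, O8, N2 and O1.

The forecaster reasoned that the nitro group would be a reluctant dipole and that the cycloaddition would have to disrupt its delocalised charge completely. It expected the trifluoromethyl group to trim the barrier somewhat. The methyl groups should help the same orbital matching. The forecaster reasoned that two new carbon-oxygen single bonds should outweigh the lost carbon-carbon pi bond and the lost nitro delocalisation. It expected the step to run downhill.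

Energies next: what follows is electronic energy at ωB97M-V/def2-TZVP on geometries from B3LYP-D3(BJ)/def2-SVP in the gas phase wherever nothing else is named, with each barrier counted from the separated molecules.

The calculation finds a barrier of 23.6 kcal/mol in electronic energy above the separated molecules at ωB97M-V/def2-TZVP//B3LYP-D3(BJ)/def2-SVP in the gas phase. On that height, the blind forecast of 30.0 kcal/mol for the barrier in electronic energy above the separated molecules at ωB97M-V/def2-TZVP//B3LYP-D3(BJ)/def2-SVP in the gas phase came out 6.4 kcal/mol too high.

Zero-point energy comes in first, with a barrier of 24.5 kcal/mol in electronic energy with zero-point energy above the separated molecules at ωB97M-V/def2-TZVP//B3LYP-D3(BJ)/def2-SVP in the gas phase. Enthalpy has a barrier of 23.7 kcal/mol in enthalpy above the separated molecules at ωB97M-V/def2-TZVP//B3LYP-D3(BJ)/def2-SVP in the gas phase.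

Note for later: the free energy of activation is the free-energy gap between the saddle point and the starting state, the quantity that enters the rate of a step.

The harmonic treatment yields a barrier of 37.6 kcal/mol in free energy (harmonic, 1 atm) above the separated molecules at ωB97M-V/def2-TZVP//B3LYP-D3(BJ)/def2-SVP in the gas phase. Treating the low modes after Grimme leaves a barrier of 37.1 kcal/mol in free energy (low modes after Grimme, 1 atm) above the separated molecules at ωB97M-V/def2-TZVP//B3LYP-D3(BJ)/def2-SVP in the gas phase. Moving the standard state gives a barrier of 35.7 kcal/mol in free energy (harmonic, 1 M) above the separated molecules at ωB97M-V/def2-TZVP//B3LYP-D3(BJ)/def2-SVP in the gas phase. With both changes in place, the count reaches a barrier of 35.2 kcal/mol in free energy (low modes after Grimme, 1 M) above the separated molecules at ωB97M-V/def2-TZVP//B3LYP-D3(BJ)/def2-SVP in the gas phase.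

Now the starting point. The second zero is the minimum at the reactant end of the path, which carries a barrier of 29.2 kcal/mol in electronic energy above the complex of the two partners at ωB97M-V/def2-TZVP//B3LYP-D3(BJ)/def2-SVP in the gas phase. From that same minimum, the saddle point stands at a barrier of 30.6 kcal/mol in free energy (low modes after Grimme, 1 atm) above the complex of the two partners at ωB97M-V/def2-TZVP//B3LYP-D3(BJ)/def2-SVP in the gas phase.

Counted from the complex of the two partners the barrier in electronic energy at B3LYP-D3(BJ)/def2-SVP in the gas phase is 7.9 kcal/mol higher than counted from the separated molecules. The depth of the complex is no sharp number here: in a double-zeta basis close partners borrow each other's basis functions, and that lowers both the complex and the transition state by a few kcal/mol against the separated molecules.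

Now where the step leads. The blind forecast of -12.0 kcal/mol for the reaction energy in electronic energy between the separate, relaxed molecules of the two sides at ωB97M-V/def2-TZVP//B3LYP-D3(BJ)/def2-SVP in the gas phase came out 22.4 kcal/mol too high.

The step has a -34.4 kcal/mol reaction energy in electronic energy between the separate, relaxed molecules of the two sides at ωB97M-V/def2-TZVP//B3LYP-D3(BJ)/def2-SVP in the gas phase.

The path has a -28.9 kcal/mol reaction energy in electronic energy between the minima at the two ends of the path at ωB97M-V/def2-TZVP//B3LYP-D3(BJ)/def2-SVP in the gas phase.

The geometry calculation has a -23.0 kcal/mol reaction energy in electronic energy between the minima at the two ends of the path at B3LYP-D3(BJ)/def2-SVP in the gas phase.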